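Question: for the addition of `Cl[C:5]#[N+:1][O-:4]` to `O=C1CCC[CH:2]=[C:9]1Cl`, giving `O=C1CCC[C@@H:2]2[O:4][N:1]=[C:5](Cl)[C@:9]12Cl`, describe how the bonds change along the computed path and state the height of the barrier.

The answer starts from the structures as drawn. In the three-atom partner, C5 carries a chlorine atom and is triply bonded to N1. N1 holds a formal positive charge, and its neighbour O4 holds a formal negative charge. The other partner is a ring of six carbon atoms with a keto group. Its double bond lies between C2 and C9. C9 carries a chlorine atom and stands next to the carbonyl carbon, while C2 carries a hydrogen atom and is joined to a methylene group of the ring.

The product tells which bonds must change. C5-C9 forms and O4-C2 forms. C5-N1 drops to a double bond, and C9-C2 drops to a single bond. The atoms C5, N1, O4, C2 and C9 make up a new ring that shares the C9-C2 edge with the carbocycle, so the product is bicyclic. At the saddle point the reacting atoms form a ring of five atoms. Both chlorine atoms end up on neighbouring carbon atoms of the new ring.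

Three things are open. How many stages does the path have? Where on it does the transition state lie? How do C5-C9 and O4-C2 stand relative to each other there?

Two conventions are needed to follow the path. For the energies, the level is B3LYP-D3(BJ)/def2-SVP in the gas phase and the energies are given in electronic energy, unless something else is named; a barrier is counted from the complex of the two partners. For the electronic quantities, the charges are IAO charges and the bond orders are of Wiberg's kind, in the IAO basis.

On the number of stages, the path has a single stage.

Now the path itself, taken from the reactant end. The things to look at are the two gaps that have to close, one at the chlorine-bearing carbon atoms and one between oxygen and the hydrogen-bearing carbon atom. On the way up, 26% into the stretch of the path in which the bonds change, the electronic energy at B3LYP-D3(BJ)/def2-SVP in the gas phase stands at 12.1 kcal/mol above the complex of the two partners; C5-C9 is 2.36 Å long (bond order 0.17), O4-C2 is 2.30 Å long (0.18).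

The next matter is the location of the saddle point. According to the calculation, the transition state lies at 33% of the stretch of the path in which the bonds change. As a description of its character, judged by how far the bond changes have come, the transition state is early. Regarding the two new bonds, at the transition state, O4-C2 and C5-C9 are about equally far along.

The same two distances are worth a second look on the product side of the saddle point, where the five-membered ring takes its shape. There, 76% into the stretch of the path in which the bonds change, the electronic energy at B3LYP-D3(BJ)/def2-SVP in the gas phase stands at 10.6 kcal/mol below the complex of the two partners; C5-C9 is 1.76 Å long (bond order 0.78), O4-C2 is 1.84 Å long (0.68).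

Each new bond also has a midpoint of its own. For the carbon-carbon contact, C5-C9 is half changed at 52% of the stretch of the path in which the bonds change. For the oxygen-carbon contact, O4-C2 is half changed at 52% of that stretch.

What remains is the height of the climb. The top of the path corresponds to a barrier of 12.5 kcal/mol in electronic energy above the complex of the two partners at B3LYP-D3(BJ)/def2-SVP in the gas phase. Single-point energies on the same geometries yield a barrier of 15.0 kcal/mol in electronic energy above the complex of the two partners at ωB97M-V/def2-TZVP//B3LYP-D3(BJ)/def2-SVP in the gas phase.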